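`CCCC(C)(C)[S@H+:2][SiH2-:3]`

Let us begin with what stays the same in both reactions. A sulfur atom, S2, carries a hydrogen, H2, and a formal positive charge. Bonded to it is a silicon atom, Si3, with a formal negative charge, and on the other side of S2 sits a carbon with two methyl groups. We draw the propyl reaction as `CCCC(C)(C)[S@H+:2][SiH2-:3]>>CCCC(C)(C)[S:2][SiH3:3]` and the 3-methoxyphenyl reaction as `COc1cccc(C(C)(C)[S@@H+:2][SiH2-:3])c1>>COc1cccc(C(C)(C)[S:2][SiH3:3])c1`. In both, H2 moves from S2 to Si3: the Si3-H2 bond forms and the S2-H2 bond breaks, and the product carries neither formal charge.

Now the one change. The third substituent on that carbon is a propyl group in one reaction and a 3-methoxyphenyl group in the other. That carbon is a neighbour of S2, a reacting atom, and it keeps all its bonds. The varied group stands two bonds from S2 and three from Si3. What does a change at that distance do to the barrier? Does it touch the way the hydrogen passes from sulfur to silicon? Does it reach the end of the step?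

We need energies now, and the level is ωB97M-V/def2-TZVP//B3LYP-D3(BJ)/def2-SVP in the gas phase, the energies are given in electronic energy and a barrier is counted from the reactant at its lowest located minimum, unless something else is named. For the barrier, the calculation says that from the 3-methoxyphenyl member to the propyl member the barrier in electronic energy above the reactant at its lowest located minimum at ωB97M-V/def2-TZVP//B3LYP-D3(BJ)/def2-SVP in the gas phase goes up by 1.2 kcal/mol, from 21.1 kcal/mol to 22.3 kcal/mol.

Next we look at each transition state, and we need a yardstick for progress along a bond: the bond orders are of Wiberg's kind, in the IAO basis, at B3LYP-D3(BJ)/def2-SVP. We begin with S2-H2, the bond on the side of the varied group, and then go to Si3-H2. How long is each, and how much of its change in bond order has each made? The two members are about the same in the Si3-H2 distance, the S2-H2 distance, the share of its change in bond order that Si3-H2 has made and the share of its change in bond order that S2-H2 has made, all at the transition state.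

Within each member, which of the two bonds has come further? At the transition state of the propyl member, Si3-H2 and S2-H2 are about equally far along. At the transition state of the 3-methoxyphenyl member, Si3-H2 and S2-H2 are about equally far along. And where on the path does the saddle point stand? In the calculation, the transition state is central in both members.

That leaves the end of the step, the neutral product with its new Si3-H2 bond. Here, the reaction energy in electronic energy between the reactant and the product, each at its lowest located minimum at ωB97M-V/def2-TZVP//B3LYP-D3(BJ)/def2-SVP in the gas phase for the 3-methoxyphenyl member, -44.5 kcal/mol, is lower than that for the propyl member, -42.8 kcal/mol.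

We take one more look at the barriers: the barrier in electronic energy above the reactant at its lowest located minimum at B3LYP-D3(BJ)/def2-SVP in the gas phase for the 3-methoxyphenyl member, 18.2 kcal/mol, and that for the propyl member, 18.8 kcal/mol, are about the same.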